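Notes to self on one ring closure, kept so I can find the barrier numbers again. The step as drawn: `CCC[C:9]#[N+:7][CH-:5]/[CH:4]=[CH:1]/C>>CCC[C:9]1=[N:7][CH:5]=[CH:4][C@H:1]1C`. Walk along the chain from left to right. C9 carries a propyl group and sits in a triple bond to N7, which bears the formal plus charge. N7 is joined to C5, a carbon with one hydrogen and the formal minus charge. C5 is joined to C4, and C4 is double-bonded to C1, the carbon with the methyl group. So the propyl group sits on one end of the chain and the methyl group on the other.

The new bond is C9-C1, and it joins those two ends. On the product side, the ring has five atoms, one of them nitrogen. C5-C4 rises to a double bond and C4-C1 drops to a single bond. C9-N7 is drawn as a double bond there. C1 now holds a hydrogen, the methyl group and two ring bonds, and it is drawn with a defined configuration. The drawn product carries no formal charges.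

The step drawn here, read from left to right, is a 1,5-electrocyclisation of a C-vinyl nitrile ylide.

Open questions for this saddle point. How high is it above the reactant? What happens to that figure on going from one kind of energy to the next? And where does the step end up in energy?

Convention for these notes: the level is ωB97M-V/def2-TZVP//B3LYP-D3(BJ)/def2-SVP in the gas phase, the energies are given in electronic energy and a barrier is counted from the reactant at its lowest located minimum, unless something else is named.

The climb to the saddle point comes out as a 10.0 kcal/mol barrier in electronic energy above the reactant at its lowest located minimum at ωB97M-V/def2-TZVP//B3LYP-D3(BJ)/def2-SVP in the gas phase.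

Zero-point energy is the vibrational energy that a molecule keeps even in its lowest vibrational state.

With that term included, the step shows a 9.6 kcal/mol barrier in electronic energy with zero-point energy above the reactant at its lowest located minimum at ωB97M-V/def2-TZVP//B3LYP-D3(BJ)/def2-SVP in the gas phase.

Enthalpy is the next kind, and here the step has a 9.0 kcal/mol barrier in enthalpy above the reactant at its lowest located minimum at ωB97M-V/def2-TZVP//B3LYP-D3(BJ)/def2-SVP in the gas phase.

Free energy comes after that, with a 10.8 kcal/mol barrier in free energy (harmonic, 1 atm) above the reactant at its lowest located minimum at ωB97M-V/def2-TZVP//B3LYP-D3(BJ)/def2-SVP in the gas phase.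

Now the low modes get their own treatment, and the calculation places the step at a 10.5 kcal/mol barrier in free energy (low modes after Grimme, 1 atm) above the reactant at its lowest located minimum at ωB97M-V/def2-TZVP//B3LYP-D3(BJ)/def2-SVP in the gas phase.

The last change is the standard state, which leaves the step with a 10.5 kcal/mol barrier in free energy (low modes after Grimme, 1 M) above the reactant at its lowest located minimum at ωB97M-V/def2-TZVP//B3LYP-D3(BJ)/def2-SVP in the gas phase.

That covers the barrier, so on to where the step leads.

The ring closure has a reaction energy that comes to -47.6 kcal/mol in electronic energy between the minima at the two ends of the path at ωB97M-V/def2-TZVP//B3LYP-D3(BJ)/def2-SVP in the gas phase.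

The same step shows a reaction energy that comes to -38.1 kcal/mol in electronic energy between the minima at the two ends of the path at B3LYP-D3(BJ)/def2-SVP in the gas phase.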